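What can be read off `C[CH2:4][O:7][CH2:8][C:2]#[CH:3]` before any energy is asked for? O7 is an ether oxygen between two carbons. On one side sits C4, which bears a methyl group and the hydrogen H4. On the other side sits the methylene carbon C8, and C8 is joined to C2, one end of a triple bond whose other end, C3, carries a hydrogen of its own.

Which bonds have to change to reach `C[CH:4]=[O:7]` and `[CH2:3]=[C:2]=[CH2:8]`? H4 moves from one carbon to another: C4-H4 breaks and C3-H4 forms. The ether link O7-C8 breaks, and two molecules result. In the drawn products C4-O7 rises to a double bond, C8-C2 rises to a double bond, and the triple bond C2-C3 is drawn as a double bond. At the saddle point the reacting atoms form a ring of six atoms: C4, H4, C3, C2, C8 and O7.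

What must be fixed before a barrier means anything? A convention is needed: energies are given in electronic energy at B3LYP-D3(BJ)/def2-SVP in the gas phase, unless something else is named, and a barrier is counted from the minimum at the reactant end of the path. The saddle point and the minima on both sides of it were optimised at B3LYP-D3(BJ)/def2-SVP, and every other level is a single point on those structures.

How high is the climb, and how does the number depend on the level named beside it? According to the calculation, the barrier in electronic energy above the minimum at the reactant end of the path in the gas phase, always with the saddle point and the minima on both sides as optimised at B3LYP-D3(BJ)/def2-SVP, comes to 40.7 kcal/mol at B3LYP-D3(BJ)/def2-SVP, 41.5 kcal/mol at B3LYP/def2-SVP and 49.2 kcal/mol at M06-2X/def2-TZVP.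

And what lies at the far end of the path? The geometry's own level gives a reaction energy of -6.2 kcal/mol in electronic energy between the minima at the two ends of the path at B3LYP-D3(BJ)/def2-SVP in the gas phase. The calculation then gives a reaction energy of -6.9 kcal/mol in electronic energy between the minima at the two ends of the path at B3LYP/def2-SVP//B3LYP-D3(BJ)/def2-SVP in the gas phase. The third level yields a reaction energy of -1.3 kcal/mol in electronic energy between the minima at the two ends of the path at M06-2X/def2-TZVP//B3LYP-D3(BJ)/def2-SVP in the gas phase.

How large is each move of the barrier against the geometry's own level? For the second level the calculation finds that, in electronic energy in the gas phase, the change from B3LYP-D3(BJ)/def2-SVP to B3LYP/def2-SVP//B3LYP-D3(BJ)/def2-SVP moves the barrier, counted from the minimum at the reactant end of the path, by 0.8 kcal/mol, which counts as about the same. For the third level it finds that, in electronic energy in the gas phase, the change from B3LYP-D3(BJ)/def2-SVP to M06-2X/def2-TZVP//B3LYP-D3(BJ)/def2-SVP raises the barrier, counted from the minimum at the reactant end of the path, by 8.5 kcal/mol.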